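`COc1ccc([C:9]2=[CH:5][C@@H:8]3[O:6][C:3](=O)[C@@:1]2(F)[CH:7]=[CH:11]3)cc1`

What does exchanging the 4-methoxyphenyl group on C9 for the 4-nitrophenyl group do to the barrier of `COc1ccc([C:9]2=[CH:5][C@@H:8]3[O:6][C:3](=O)[C@@:1]2(F)[CH:7]=[CH:11]3)cc1>>O=[C:3]=[O:6].COc1ccc(-[c:9]2[c:1](F)[cH:7][cH:11][cH:8][cH:5]2)cc1`, with `O=[N+]([O-])c1ccc([C:9]2=[CH:5][C@H:8]3[O:6][C:3](=O)[C@:1]2(F)[CH:7]=[CH:11]3)cc1` as the varied reactant?

As drawn, C1 carries the fluorine and is bonded to C3, the carbonyl carbon of the bridge, and also to C7 and C9. C8 carries the bridge oxygen O6 and is bonded to C5 and C11. C9 carries the aryl group, is bonded to C1 and is double-bonded to C5. Two bonds break, C1-C3 and C8-O6. Carbon dioxide departs and the six ring carbons remain as a benzene ring. The varied group therefore sits on C9, an atom next to C1, with the methoxy or nitro group at the para position of the aryl ring.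

The forecaster reasoned that C1 would take on partial positive character as C1-C3 loosened. It mistakenly expected that character to be relayed through C9 onto the aryl ring; C9 is the middle carbon of an allyl unit, so a charge on C1 would be shared with C5, not with C9 or its aryl group. The forecaster thought the fluorine on C1 would heighten the need for donation from the aryl side. On the premise of that relay, a para methoxy group should stabilise that part of the transition state, and a para nitro group should disfavour it. The forecaster judged both groups remote, and it expected the 4-methoxyphenyl member to have the lower barrier, with that distance keeping the gap within bounds.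

What follows is electronic energy at ωB97M-V/def2-TZVP on geometries from B3LYP-D3(BJ)/def2-SVP in the gas phase wherever nothing else is named, with each barrier counted from the reactant at its lowest located minimum. On the direction of the effect, the blind forecast that the 4-methoxyphenyl member would have the lower barrier holds: the barrier in electronic energy above the reactant at its lowest located minimum at ωB97M-V/def2-TZVP//B3LYP-D3(BJ)/def2-SVP in the gas phase for the 4-nitrophenyl member, 18.9 kcal/mol, is higher than that for the 4-methoxyphenyl member, 16.9 kcal/mol. The blind forecast of 1.3 kcal/mol for the gap by which the 4-methoxyphenyl member would lie below the other, both barriers taken in electronic energy above the reactant at its lowest located minimum at ωB97M-V/def2-TZVP//B3LYP-D3(BJ)/def2-SVP in the gas phase, came out 0.7 kcal/mol too small, which counts as a hit. Taken from one member to the other, the barrier in electronic energy above the reactant at its lowest located minimum at ωB97M-V/def2-TZVP//B3LYP-D3(BJ)/def2-SVP in the gas phase of the 4-nitrophenyl member lies 2.0 kcal/mol above that of the 4-methoxyphenyl member.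

For the two transition states, by bond order is meant the Wiberg bond order in the IAO basis, by charge the IAO charge, at B3LYP-D3(BJ)/def2-SVP. The questions there begin with C1-C3, the bond on the neighbour of C9. C1-C3 at the transition state of the 4-nitrophenyl member, 1.77 Å, is longer than that bond at the transition state of the 4-methoxyphenyl member, 1.73 Å. Both breaking bonds can now be set out for each member. The 4-methoxyphenyl member shows lengths of 1.73 Å for C1-C3 and 1.92 Å for C8-O6 at the transition state of the 4-methoxyphenyl member. The 4-nitrophenyl member shows lengths of 1.77 Å for C1-C3 and 1.90 Å for C8-O6 at the transition state of the 4-nitrophenyl member. The two members are about the same in the C8-O6 distance, the charge on C1, the charge on C8, the charge on O6 and the charge on C3, all at the transition state.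

How evenly do the two bonds change within each member? C8-O6 is further along than C1-C3 at the transition state of the 4-methoxyphenyl member, and C8-O6 is further along than C1-C3 at the transition state of the 4-nitrophenyl member. As for the place of the saddle point on the path, the transition state is early in both members.

The step ends in carbon dioxide and the fluorinated biaryl. The 4-methoxyphenyl member comes to a reaction energy of -46.5 kcal/mol in electronic energy between the separate, relaxed molecules of the two sides at ωB97M-V/def2-TZVP//B3LYP-D3(BJ)/def2-SVP in the gas phase for the 4-methoxyphenyl member. The 4-nitrophenyl member comes to a reaction energy of -47.5 kcal/mol in electronic energy between the separate, relaxed molecules of the two sides at ωB97M-V/def2-TZVP//B3LYP-D3(BJ)/def2-SVP in the gas phase for the 4-nitrophenyl member.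

A second pair of barriers closes the answer: the barrier in electronic energy above the reactant at its lowest located minimum at B3LYP-D3(BJ)/def2-SVP in the gas phase for the 4-nitrophenyl member, 14.0 kcal/mol, is higher than that for the 4-methoxyphenyl member, 11.8 kcal/mol.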